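On seeing `C[C:5](=[N+:7]=[NH:6])[NH:9][O-:2]` beside `C[C:5]1=[N:7][NH:6][O:2][NH:9]1`, the forecaster thought of an intramolecular attack. It pictured the oxide O2 swinging round toward the terminal nitrogen N6 until a ring is made.

What do the drawings themselves say? O2 carries a formal negative charge and is bonded to N9. N9 is bonded to C5, which also bears the methyl group. C5 is doubly bonded to N7, the atom with the formal positive charge, and N7 is doubly bonded to N6, which carries a hydrogen. In the product both formal charges are gone, and a five-membered ring of one carbon and four heteroatoms stands in their place. One bond forms, N6-O2, and no bond breaks. N6-N7 drops to a single bond.

How high should the barrier be? The forecaster reasoned that opposite charges so close to each other would give the closure a large driving force. It expected the neutral ring to lie below the open form. The forecaster judged N6 to be a good electrophile and the oxide a hard, basic nucleophile. Resistance was expected from geometry alone: the forecaster argued that the chain C5, N7, N6 would have to bend before O2 could reach N6. Some loss of anion stabilisation was also expected to add to the cost. The forecaster concluded that the barrier should be set by this bending.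

Where along the path should the saddle point sit? The forecaster assumed an energy-releasing closure and inferred that the transition state would come early. The new bond should then still be long there, and the diazo unit was expected to be only partly bent.

Now to the computed path. On its shape, the path runs in one stage, and the saddle point carries a single imaginary frequency of 410i cm-1.

How long is the new bond at the top? The optimised saddle point has N6-O2 at 2.02 Å at the transition state, against N6-O2 at 1.50 Å at the product end of the path. The blind forecast of 2.00 Å for N6-O2 at the transition state is 0.02 Å shorter than the calculated value and counts as a hit.

What does the closure cost? A convention comes in here: barriers are counted from the minimum at the reactant end of the path; unless something else is named they are given in electronic energy, in the gas phase, at ωB97M-V/def2-TZVP//B3LYP-D3(BJ)/def2-SVP. Between open form and ring the calculation finds a 1.8 kcal/mol reaction energy in electronic energy between the minima at the two ends of the path at ωB97M-V/def2-TZVP//B3LYP-D3(BJ)/def2-SVP in the gas phase. The climb to the saddle point comes out as a 19.5 kcal/mol barrier in electronic energy above the minimum at the reactant end of the path at ωB97M-V/def2-TZVP//B3LYP-D3(BJ)/def2-SVP in the gas phase. Concerning this height, the blind forecast of 13.0 kcal/mol for the barrier in electronic energy above the minimum at the reactant end of the path at ωB97M-V/def2-TZVP//B3LYP-D3(BJ)/def2-SVP in the gas phase lies 6.5 kcal/mol under the calculated value.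

How far has the bonding changed at the saddle point? For what comes next, bond orders are Wiberg bond orders in the IAO basis and charges are IAO charges, at B3LYP-D3(BJ)/def2-SVP. The new contact shows an N6-O2 bond order of 0.51 at the transition state, and N6-O2 has covered 48% of the way to its product bond order. Around it stand an N6-N7 bond order of 1.41 and a C5-N7 bond order of 1.66. The link from the ring carbon to the nitrogen that bears the oxide has an N9-C5 bond order of 1.09.

What of the charges on the two atoms that meet? The open form has O2 with a charge of -0.44 e at the reactant end of the path and N6 with a charge of -0.24 e. At the top of the path the same atoms appear as O2 with a charge of -0.39 e at the transition state and N6 with a charge of -0.22 e.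

There remains the place of the saddle point on the path: the blind forecast that the transition state would be early does not hold: the saddle point is central.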